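Take the bonds that have to be made and broken in `CC[C@H:6](C(C)C)[C:9](=O)[CH:4]=[N+:7]=[N-:3]>>CC[C@H:6](C(C)C)[CH:4]=[C:9]=O.[N:7]#[N:3]`: C6-C4 has to form, and C6-C9 and C4-N7 have to break. What sits on these atoms? C6 carries an ethyl group, an isopropyl group and one hydrogen, and in the reactant it is bonded to the carbonyl carbon C9. C4, the neighbour of C9, carries one hydrogen and the two nitrogens, N7 with the formal plus charge and N3 with the formal minus charge. So you can read the change off the drawing: C6 leaves C9 and ends up on C4, the two nitrogens leave as a molecule of their own, N7-N3 rises to a triple bond, and C9-C4 rises to a double bond. C9 keeps its oxygen. The step drawn here, read from left to right, is a Wolff rearrangement.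

Where was the geometry found? The saddle point and the minima on both sides were optimised at B3LYP-D3(BJ)/def2-SVP, and every other level in this case is a single point on those geometries. That leaves you two questions. How high is the saddle point at each level? And how far does the number differ from one level to another?

Now the energies: the level is B3LYP-D3(BJ)/def2-SVP in the gas phase and the energies are given in electronic energy, unless something else is named; a barrier is counted from the reactant at its lowest located minimum. For this saddle point the calculation gives a barrier of 41.9 kcal/mol in electronic energy above the reactant at its lowest located minimum at B3LYP-D3(BJ)/def2-SVP in the gas phase. The step as a whole comes to a -21.9 kcal/mol reaction energy in electronic energy between the separate, relaxed molecules of the two sides at B3LYP-D3(BJ)/def2-SVP in the gas phase.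

Which level do you take next? Change the basis set alone. This single point yields a barrier of 36.2 kcal/mol in electronic energy above the reactant at its lowest located minimum at B3LYP-D3(BJ)/def2-TZVP//B3LYP-D3(BJ)/def2-SVP in the gas phase. For the whole step you now read a -28.5 kcal/mol reaction energy in electronic energy between the separate, relaxed molecules of the two sides at B3LYP-D3(BJ)/def2-TZVP//B3LYP-D3(BJ)/def2-SVP in the gas phase. Going from B3LYP-D3(BJ)/def2-SVP to B3LYP-D3(BJ)/def2-TZVP//B3LYP-D3(BJ)/def2-SVP, in electronic energy in the gas phase, lowers the barrier, counted from the reactant at its lowest located minimum, by 5.7 kcal/mol.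

What happens if you keep that basis set and change the functional? Here you find a barrier of 35.6 kcal/mol in electronic energy above the reactant at its lowest located minimum at M06-2X/def2-TZVP//B3LYP-D3(BJ)/def2-SVP in the gas phase. The whole step stands at a -33.0 kcal/mol reaction energy in electronic energy between the separate, relaxed molecules of the two sides at M06-2X/def2-TZVP//B3LYP-D3(BJ)/def2-SVP in the gas phase. Going from B3LYP-D3(BJ)/def2-SVP to M06-2X/def2-TZVP//B3LYP-D3(BJ)/def2-SVP, in electronic energy in the gas phase, lowers the barrier, counted from the reactant at its lowest located minimum, by 6.3 kcal/mol.

Now swap the basis set once again. The saddle point comes out with a barrier of 34.7 kcal/mol in electronic energy above the reactant at its lowest located minimum at M06-2X/6-311+G(d,p)//B3LYP-D3(BJ)/def2-SVP in the gas phase. Across the step you have a -33.0 kcal/mol reaction energy in electronic energy between the separate, relaxed molecules of the two sides at M06-2X/6-311+G(d,p)//B3LYP-D3(BJ)/def2-SVP in the gas phase. Going from B3LYP-D3(BJ)/def2-SVP to M06-2X/6-311+G(d,p)//B3LYP-D3(BJ)/def2-SVP, in electronic energy in the gas phase, lowers the barrier, counted from the reactant at its lowest located minimum, by 7.2 kcal/mol.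

The remaining level shares that basis set and has a functional of its own. Your saddle point now has a barrier of 36.6 kcal/mol in electronic energy above the reactant at its lowest located minimum at ωB97X-D/6-311+G(d,p)//B3LYP-D3(BJ)/def2-SVP in the gas phase. The step as a whole shows a -31.4 kcal/mol reaction energy in electronic energy between the separate, relaxed molecules of the two sides at ωB97X-D/6-311+G(d,p)//B3LYP-D3(BJ)/def2-SVP in the gas phase. Going from B3LYP-D3(BJ)/def2-SVP to ωB97X-D/6-311+G(d,p)//B3LYP-D3(BJ)/def2-SVP, in electronic energy in the gas phase, lowers the barrier, counted from the reactant at its lowest located minimum, by 5.3 kcal/mol.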